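`C/[CH:2]=[CH:8]/[CH:4]=[CH2:5].CC(=O)/[CH:3]=[CH:7]/Cl>>CC(=O)[C@H:3]1[C@@H:2](C)[CH:8]=[CH:4][CH2:5][C@@H:7]1Cl`

`N#C/[CH:2]=[CH:8]/[CH:4]=[CH2:5].CC(=O)/[CH:3]=[CH:7]/Cl>>CC(=O)[C@H:3]1[C@@H:2](C#N)[CH:8]=[CH:4][CH2:5][C@@H:7]1Cl`

The pair shown is made of two reactions of a single class: from left to right as drawn, a Diels-Alder reaction each time.

The methyl member and the cyano member share one left-hand molecule, `CC(=O)/[CH:3]=[CH:7]/Cl`, which has an acetyl group on C3 and a chlorine atom on C7 of its C7-C3 double bond. Beside it stands a chain of four carbons in the order C2, C8, C4, C5, with C5 as a methylene end: `[CH2:5]=[CH:4]/[CH:8]=[CH:2]/C` in the methyl member, `[CH2:5]=[CH:4]/[CH:8]=[CH:2]/C#N` in the cyano member. Each right-hand side is a single molecule, `CC(=O)[C@H:3]1[C@@H:2](C)[CH:8]=[CH:4][CH2:5][C@@H:7]1Cl` for the methyl member and `CC(=O)[C@H:3]1[C@@H:2](C#N)[CH:8]=[CH:4][CH2:5][C@@H:7]1Cl` for the cyano member, with a ring of six carbons in the order C3, C2, C8, C4, C5, C7. In both reactions, the right-hand side has two bonds that the left-hand side lacks: C5-C7 forms, and C2-C3 forms. Gone are the double bonds C8-C2, C5-C4 and C7-C3: each drops to a single bond. C4-C8, single on the left-hand side, rises to a double bond. The one group changed is the group on C2: a methyl group in the methyl member, a cyano group in the cyano member. On the left-hand side it sits on C2, an end of the chain and an atom of the C8-C2 double bond. On the right-hand side it sits on that same atom, now a ring carbon bonded to C3 and C8. The changed group therefore sits directly on an atom whose bonds change.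

Neither the kind of energy nor the medium changes: each number is an electronic reaction energy in the gas phase; both reaction energies are defined alike: the difference between the separate, relaxed molecules of the two sides, with the left-hand side subtracted; a difference of 1.0 kcal/mol or less is too close to call; above that, the lower reaction energy is the more negative or less positive one; reactants and products keep the structures optimised at B3LYP-D3(BJ)/def2-SVP, at whichever level their energy is computed.

Taken at B3LYP-D3(BJ)/def2-SVP, the reaction energy is -42.5 kcal/mol in the methyl member's case and -39.9 kcal/mol in the cyano member's; the difference comes to 2.6 kcal/mol, and the lower value belongs to the methyl member.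

At B3LYP-D3(BJ)/def2-TZVP the reaction energy of the methyl member is -35.0 kcal/mol and that of the cyano member -31.6 kcal/mol; the difference comes to 3.4 kcal/mol, and the lower value belongs to the methyl member.

The cyano member's reaction energy less the methyl member's equals the energy of an exchange on paper, in which the cyano member's reaction runs forwards and the methyl member's backwards.

The step from B3LYP-D3(BJ)/def2-SVP to B3LYP-D3(BJ)/def2-TZVP changes the reaction energy of the methyl member by +7.5 kcal/mol and that of the cyano member by +8.3 kcal/mol; the difference was +2.6 kcal/mol and becomes +3.4 kcal/mol: a change of 0.8 kcal/mol.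

The count for this class covers 3,580 pairs built from 3,825 reactions: 0.4 kcal/mol is the median size of a difference's change, 7.7 kcal/mol that of a reaction energy's shift; in eight pairs out of ten the change is 0.9 kcal/mol or less; for the 2,304 pairs that can be ranked at B3LYP-D3(BJ)/def2-SVP, the ranking at B3LYP-D3(BJ)/def2-TZVP is the same in 2,049, reversed in 27 and too close to call in 228; this pair is part of that count.

For a pair of the class that was not counted, estimate the difference at B3LYP-D3(BJ)/def2-TZVP by the one at B3LYP-D3(BJ)/def2-SVP; eight times out of ten the two lie within 0.9 kcal/mol; the lower member stays the lower in 2,049 of 2,304 pairs that can be ranked; for a single reaction energy the median shift is 7.7 kcal/mol, two times the difference's 0.4 kcal/mol or more; what is measured is the change of level, not the error of either level.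

In this pair the difference changes by 0.8 kcal/mol, within the rule's 0.9 kcal/mol; and the methyl member keeps the lower reaction energy from B3LYP-D3(BJ)/def2-SVP to B3LYP-D3(BJ)/def2-TZVP.

How often such an estimate holds was counted on some computed cases of the class; for further cases it may hold less often.

On the same geometries the more reliable ωB97M-V/def2-TZVP gives reaction energies of -44.6 kcal/mol for the methyl member and -42.7 kcal/mol for the cyano member.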